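Take nothing on trust here, the drawing included. Start at the reactant end of the path, with two separate molecules and every bond as written on the left of this scheme: `COC(=O)C[N:7]=[N+:2]=[N-:5].C1COC([C:4]#[N:9])O1>>COC(=O)C[n:7]1[n:2][n:5][n:9][c:4]1C1OCCO1`.

The step drawn here, read from left to right, is a 1,3-dipolar cycloaddition of an organic azide to a cyano group.

Read the left side atom by atom. In `COC(=O)C[N:7]=[N+:2]=[N-:5]` a methylene group links the ester group to N7, and the chain runs on from N7 through N2 to N5. N2 carries the formal positive charge, N5 the formal negative one. In `C1COC([C:4]#[N:9])O1` C4 is triply bonded to N9 and singly bonded to a carbon of a five-membered ring. That ring holds two oxygen atoms, and the carbon bonded to C4 stands between them.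

Now the right side, `COC(=O)C[n:7]1[n:2][n:5][n:9][c:4]1C1OCCO1`. Here N7, N2, N5, N9 and C4 make up a new five-membered ring of four nitrogen atoms and one carbon. Count them: the chain supplies three atoms, the cyano group two. N7 is the chain end bonded to the methylene group and N5 is the free end, and the drawing joins N7 to C4 and N5 to N9. Two bonds form, N7-C4 and N5-N9, and nothing breaks as drawn. N2-N5 and C4-N9 both stand in the new ring. N7 keeps its methylene group, C4 keeps the ring with the two oxygen atoms, and the formal charges are gone from the drawing.

The drawing gives bonds and formal charges alone. Energies and distances must come from the calculation, so its terms come in here.

What follows is electronic energy at B3LYP-D3(BJ)/def2-SVP in the gas phase, with each barrier counted from the complex of the two partners, wherever nothing else is named. By bond order is meant the Wiberg bond order in the IAO basis, by charge the IAO charge.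

Where does the transition state lie? 39% of the stretch of the path in which the bonds change lies before the transition state.

What do N7-C4 and N5-N9 look like there? At 39% of the stretch of the path in which the bonds change, the electronic energy at B3LYP-D3(BJ)/def2-SVP in the gas phase is 21.3 kcal/mol above the complex of the two partners, with N7-C4 at 1.91 Å (bond order 0.42), N5-N9 at 2.15 Å (0.33).

How high is that barrier, then? The calculation gives a 21.3 kcal/mol barrier in electronic energy above the complex of the two partners at B3LYP-D3(BJ)/def2-SVP in the gas phase. Beside it stands a 25.4 kcal/mol barrier in electronic energy above the complex of the two partners at ωB97M-V/def2-TZVP//B3LYP-D3(BJ)/def2-SVP in the gas phase.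

How far have the two forming bonds come at the transition state? Early or late is judged here by the bond orders: on average the two forming bonds have come 29% of their way at the transition state (early under 40%, late over 60%), which makes it early; the place on the way, in per cent of the stretch, is a second measure. Along the path the bonds change in one stage.

Now the other edge of the stretch. How long are N7-C4 and N5-N9 there? At 99% of the stretch of the path in which the bonds change, the electronic energy at B3LYP-D3(BJ)/def2-SVP in the gas phase is 22.6 kcal/mol below the complex of the two partners, with N7-C4 at 1.38 Å (bond order 1.20), N5-N9 at 1.41 Å (1.21). The point at 99% of that stretch is not the path's end: its energy stands 6.9 kcal/mol above the minimum at the product end of the path. The step as drawn comes with a reaction energy of -29.5 kcal/mol in electronic energy between the minima at the two ends of the path at B3LYP-D3(BJ)/def2-SVP in the gas phase.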